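`[CH2:5]=[N+:7]=[N-:3].C[C:1](CO)=[CH2:4]`

Look at the ring of five atoms in which everything happens: C1, C4, N3, N7 and C5. You get it by laying `[CH2:5]=[N+:7]=[N-:3]` alongside the double bond of `[CH2:4]=[C:1](C)CO`. C1 is the alkene carbon that bears the methyl group and the hydroxymethyl group, and C4 is its methylene end. In the other molecule C5 is the methylene carbon, N7 the middle nitrogen with the formal positive charge, and N3 the outer nitrogen with the formal negative charge.

Which bonds have to be made? C5-C1 forms and N3-C4 forms, and that closes the ring of `C[C:1]1(CO)[CH2:5][N:7]=[N:3][CH2:4]1`. C5-N7 drops to a single bond, and C1-C4 drops to a single bond as well. The whole change is `[CH2:5]=[N+:7]=[N-:3].C[C:1](CO)=[CH2:4]>>C[C@@:1]1(CO)[CH2:5][N:7]=[N:3][CH2:4]1`.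

Now the question you came for: how high is the barrier? And is there one number for it, or several? Before any value, fix the convention: unless something else is named, an energy here is an electronic energy at ωB97M-V/def2-TZVP on geometries from B3LYP-D3(BJ)/def2-SVP in the gas phase, and a barrier is counted from the separated molecules. For this saddle point the computed result is a barrier of 18.2 kcal/mol in electronic energy above the separated molecules at ωB97M-V/def2-TZVP//B3LYP-D3(BJ)/def2-SVP in the gas phase.

What happens when you change the kind of energy? Start with the vibrations at rest: going from electronic energy to electronic energy with zero-point energy at B3LYP-D3(BJ)/def2-SVP in the gas phase raises the barrier, counted from the separated molecules, by 1.7 kcal/mol. With that term included you have a barrier of 20.0 kcal/mol in electronic energy with zero-point energy above the separated molecules at ωB97M-V/def2-TZVP//B3LYP-D3(BJ)/def2-SVP in the gas phase. Next the thermal step: going from electronic energy to enthalpy at B3LYP-D3(BJ)/def2-SVP in the gas phase moves the barrier, counted from the separated molecules, by 0.8 kcal/mol, which counts as about the same. Then comes the quantity that enters a rate. The free energy of activation is the difference in free energy between the transition state and the starting point from which you count, at a stated temperature and standard state. Here going from electronic energy to free energy (harmonic, 1 atm) at B3LYP-D3(BJ)/def2-SVP in the gas phase raises the barrier, counted from the separated molecules, by 13.5 kcal/mol. Does the handling of the soft vibrations matter? With them treated separately, going from electronic energy to free energy (low modes after Grimme, 1 atm) at B3LYP-D3(BJ)/def2-SVP in the gas phase raises the barrier, counted from the separated molecules, by 13.6 kcal/mol. And the standard state? The calculation yields a barrier of 29.8 kcal/mol in free energy (harmonic, 1 M) above the separated molecules at ωB97M-V/def2-TZVP//B3LYP-D3(BJ)/def2-SVP in the gas phase.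

Keep the geometries now and change only the level. Side by side, the barrier in electronic energy above the separated molecules in the gas phase, always with the saddle point and the minima on both sides as optimised at B3LYP-D3(BJ)/def2-SVP, comes to 14.4 kcal/mol at B3LYP-D3(BJ)/def2-SVP, 19.5 kcal/mol at B3LYP/6-31G(d), 15.2 kcal/mol at M06-2X/6-31G(d), 19.3 kcal/mol at M06-2X/def2-TZVP and 18.2 kcal/mol at ωB97M-V/def2-TZVP. Against the geometry's own level, in electronic energy in the gas phase, the change from B3LYP-D3(BJ)/def2-SVP to B3LYP/6-31G(d)//B3LYP-D3(BJ)/def2-SVP raises the barrier, counted from the separated molecules, by 5.0 kcal/mol. For the next one, in electronic energy in the gas phase, the change from B3LYP-D3(BJ)/def2-SVP to M06-2X/6-31G(d)//B3LYP-D3(BJ)/def2-SVP moves the barrier, counted from the separated molecules, by 0.7 kcal/mol, which counts as about the same. Finally, in electronic energy in the gas phase, the change from B3LYP-D3(BJ)/def2-SVP to M06-2X/def2-TZVP//B3LYP-D3(BJ)/def2-SVP raises the barrier, counted from the separated molecules, by 4.9 kcal/mol.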